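`[Pd+:4]<-1([CH2:6][CH2:5]c2c(cccc2)-c2cc3nc(/C=C/C4CCCCC4)[nH]c3cc2)<-[P:2](CC[P:1]1(c1ccccc1)c1ccccc1)(c1ccccc1)c1ccccc1`

A: Both sides of the step keep the ring that P1 and P2 form with Pd4, the phenyl groups on both phosphorus atoms, and the aryl group on C5, which bears a benzimidazole with a cyclohexyl-tipped alkenyl chain.

B: Neither benzimidazole nitrogen is bonded to Pd4 on either side, and the alkene in that chain stays apart from the metal.

A: Here is the step, with C6 bonded to Pd4 and H5 sitting on C5 at the start: `[Pd+:4]<-1([CH2:6][CH2:5]c2c(cccc2)-c2cc3nc(/C=C/C4CCCCC4)[nH]c3cc2)<-[P:2](CC[P:1]1(c1ccccc1)c1ccccc1)(c1ccccc1)c1ccccc1>>[PdH+:4]<-1<-2(<-[P:1](CC[P:2]1(c1ccccc1)c1ccccc1)(c1ccccc1)c1ccccc1)<-[CH:5](c1c(cccc1)-c1cc3c([nH]c(n3)/C=C/C3CCCCC3)cc1)=[CH2:6]2`.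

B: The step is the loss of a beta hydrogen from a cationic palladium alkyl to the metal.

A: What sits on the metal, and what charge does the complex carry?

B: At the start Pd4 bears bis(diphenylphosphino)ethane. The complex is a cation with one charge, computed without a counterion.

A: Energies and structures are those of a neural network potential, OrbMol v2.

B: Which atoms move?

A: In the drawing Pd4-H5 forms while C5-H5 breaks; C5 joins Pd4 as part of the bound alkene.

B: Does the metal already reach H5 before the step?

A: The drawing leaves it out, but at the start H5 and C5 are already held by Pd4, an agostic contact.

B: And how do the groups stand around Pd4?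

A: At the start C6 stands across Pd4 from P1, at the end the former H5 from P2, and no rearranged form was examined.

B: How far has H5 travelled at each point?

A: Before the step C5-H5 is 1.15 Å, at the saddle point 1.75 Å. At the saddle point Pd4-H5 is 1.59 Å, after the step 1.56 Å.

B: What about the two carbons?

A: Pd4-C5 is 2.42 Å before the step and 2.28 Å in the transition structure. Before the step Pd4-C6 is 2.03 Å, at the saddle point 2.15 Å, after the step 2.33 Å. C6-C5 reads 1.40 Å in the transition state, against 1.51 Å before the step and 1.36 Å after the step.

B: And the phosphorus atoms, as the groups opposite them change?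

A: At the transition state Pd4-P2 reads 2.34 Å; it is 2.24 Å before the step and 2.39 Å after the step. Before the step Pd4-P1 is 2.37 Å, at the transition state 2.30 Å, after the step 2.25 Å.

B: OrbMol v2 approximates ωB97M-V/def2-TZVPD; a small network trained at this level on similar steps corrected its electronic energies.

A: What energies come out along this path?

B: Barriers count from the starting form, as gas-phase electronic energy, unless noted.

A: The path passes through a saddle point 11.2 kcal/mol above the start in electronic energy, and this step carries a free energy barrier of 11.6 kcal/mol at 298 K and one atmosphere (Grimme's treatment of low modes).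

B: One initial conformer underlies the barrier.

A: The step ends 3.3 kcal/mol above its start in electronic energy.

B: The correction enters the electronic energy only, and the thermal terms are the potential's own.

A: In free energy at 298 K the end lies at 3.3 kcal/mol against the start. Zero-point energy is missing from the electronic energies, and a hydrogen moves in this step.

B: The remaining steps of the cycle were not computed.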